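Bonds to make in `Cl/[CH:1]=[CH:3]/[CH:7]=[CH2:4].Fc1c(F)c(F)c(C[CH:2]=[O:5])c(F)c1F>>Fc1c(F)c(F)c(C[C@@H:2]2[CH2:4][CH:7]=[CH:3][C@@H:1](Cl)[O:5]2)c(F)c1F`: C4-C2 and C1-O5 form. C2-O5 drops to a single bond, C4-C7 and C3-C1 drop to single bonds, and C7-C3 rises to a double bond. The chlorine stays on C1, and the methylene carrying the fluorinated ring stays on C2. Drawn out, the product has a new ring of six atoms: O5, C2, C4, C7, C3 and C1. The reacting atoms also form a ring of six atoms at the transition state, which is the exo one.

As drawn, from left to right, this step is a hetero-Diels-Alder reaction of a diene with a heterodienophile.

One saddle point, then, and the questions are simple ones. How high is it? What does that figure become as the kind of energy changes? And from where does the count begin?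

Convention for these notes: the setting, unless another is named: electronic energy, ωB97M-V/def2-TZVP//B3LYP-D3(BJ)/def2-SVP, the gas phase, with a barrier measured from the separated molecules. Bare, the saddle point lies at a barrier of 24.3 kcal/mol in electronic energy above the separated molecules at ωB97M-V/def2-TZVP//B3LYP-D3(BJ)/def2-SVP in the gas phase. The next rung is a barrier of 26.6 kcal/mol in electronic energy with zero-point energy above the separated molecules at ωB97M-V/def2-TZVP//B3LYP-D3(BJ)/def2-SVP in the gas phase. Then comes a barrier of 25.5 kcal/mol in enthalpy above the separated molecules at ωB97M-V/def2-TZVP//B3LYP-D3(BJ)/def2-SVP in the gas phase. After that stands a barrier of 40.9 kcal/mol in free energy (harmonic, 1 atm) above the separated molecules at ωB97M-V/def2-TZVP//B3LYP-D3(BJ)/def2-SVP in the gas phase.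

Low modes need a note to self. The treatment after Grimme gives each vibration an entropy between that of a harmonic oscillator and that of a free rotor, the softer the vibration the closer to the rotor, while zero-point energy and enthalpy stay harmonic. This treatment brings a barrier of 41.7 kcal/mol in free energy (low modes after Grimme, 1 atm) above the separated molecules at ωB97M-V/def2-TZVP//B3LYP-D3(BJ)/def2-SVP in the gas phase.

The last switch is the standard state, which brings a barrier of 39.0 kcal/mol in free energy (harmonic, 1 M) above the separated molecules at ωB97M-V/def2-TZVP//B3LYP-D3(BJ)/def2-SVP in the gas phase. Its low-mode twin comes to a barrier of 39.8 kcal/mol in free energy (low modes after Grimme, 1 M) above the separated molecules at ωB97M-V/def2-TZVP//B3LYP-D3(BJ)/def2-SVP in the gas phase.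

Now the starting point. The two molecules can stand apart, or they can sit together as the minimum at the reactant end of the path. That second zero gives a barrier of 29.7 kcal/mol in electronic energy above the complex of the two partners at ωB97M-V/def2-TZVP//B3LYP-D3(BJ)/def2-SVP in the gas phase. Beside it stands a barrier of 33.9 kcal/mol in free energy (harmonic, 1 M) above the complex of the two partners at ωB97M-V/def2-TZVP//B3LYP-D3(BJ)/def2-SVP in the gas phase. Counted from the complex of the two partners the barrier in electronic energy at B3LYP-D3(BJ)/def2-SVP in the gas phase is 8.4 kcal/mol higher than counted from the separated molecules. One caution: in a basis of this size each partner borrows the other's basis functions once the two are close, which lowers the complex and the transition state by a few kcal/mol against the separated molecules (basis-set superposition).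

Where does the step lead? The path ends with a reaction energy of -28.0 kcal/mol in electronic energy between the minima at the two ends of the path at ωB97M-V/def2-TZVP//B3LYP-D3(BJ)/def2-SVP in the gas phase. The calculation also has a reaction energy of -25.3 kcal/mol in electronic energy between the minima at the two ends of the path at B3LYP-D3(BJ)/def2-SVP in the gas phase.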